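`Clc1cc[n:8]cc1.Clc1ccc([C:2](=[O:7])[O:3][OH:5])cc1`

N8 is a bare ring nitrogen and O5 is the end oxygen of a peroxy group, as the drawing shows: `Clc1cc[n:8]cc1.Clc1ccc([C:2](=[O:7])[O:3][OH:5])cc1>>Clc1cc[n+:8]([O-:5])cc1.Clc1ccc([C:2]([OH:7])=[O:3])cc1`.

As drawn, from left to right, this step is an oxidation of a pyridine at nitrogen to its N-oxide by a peracid.

The nitrogen partner on the left is a pyridine ring with a chlorine on the ring carbon opposite N8. N8 is bonded to two ring carbons, each of which bears a hydrogen, and it carries no substituent of its own. The other partner on the left is the peracid. Its benzene ring has a chlorine on the carbon opposite the ring carbon that bears C2. C2 has a double bond to O7 and a single bond to O3, and the chain runs on from O3 to O5 and ends at H5.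

On the right, the pyridine ring has become the N-oxide. O5 is the third neighbour of N8, with a formal plus charge on N8 and a formal minus charge on O5. The peracid has become the matching carboxylic acid, which has lost one oxygen atom from its chain.

Two bonds are new on the product side, N8-O5 and H5-O7. Two bonds are gone, O5-H5 and O5-O3. O5 passes from O3 to N8, and H5 passes from O5 to O7. As drawn, O3-C2 rises to a double bond and C2-O7 drops to a single bond. O7 is the hydroxyl oxygen of the acid, and O3 is its carbonyl oxygen.

The two levels differ in how the energy is computed, not in the structures: the geometries are those of B3LYP-D3(BJ)/def2-SVP; a reaction energy is the difference between the separate, relaxed molecules of the two sides; the comparison is of electronic energies in the gas phase.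

At B3LYP-D3(BJ)/def2-SVP this step's reaction energy is -25.3 kcal/mol; at B3LYP-D3(BJ)/def2-TZVP it is -24.3 kcal/mol, a shift of +1.0 kcal/mol.

Within the class, over 58 counted steps, the median shift is +0.9 kcal/mol, with eight of ten between +0.8 kcal/mol and +1.5 kcal/mol; this step is among those counted and lies inside that span.

Given a further step of the class, add 0.9 kcal/mol to its reaction energy at B3LYP-D3(BJ)/def2-SVP to estimate the one at B3LYP-D3(BJ)/def2-TZVP, give or take 0.6 kcal/mol, as far as that span reaches from the median; such a margin covers the move from one level to the other and says nothing of the error left at the second.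

Worked on this step, -25.3 kcal/mol plus 0.9 kcal/mol makes -24.4 kcal/mol, against -24.3 kcal/mol at B3LYP-D3(BJ)/def2-TZVP, 0.1 kcal/mol away, inside the margin.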